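`[CH:5]#[N+:9][S-:2].C[C:6](c1cccnc1)=[CH2:1]`

What does one cyanomethyl group on C5 do to the ring-forming step between `[CH2:1]=[C:6](C)c1cccnc1` and a three-atom chain of carbon, nitrogen and sulfur? In the hydrogen member the chain is `[CH:5]#[N+:9][S-:2]`, with hydrogen on C5. In the cyanomethyl member it is `N#CC[C:5]#[N+:9][S-:2]`, with the methylene end of the cyanomethyl group on C5. The alkene is the same in both, with a methyl group and a pyridine ring on C6 and a methylene end at C1. The whole step, drawn for the hydrogen member, is `[CH:5]#[N+:9][S-:2].C[C:6](c1cccnc1)=[CH2:1]>>C[C@:6]1(c2cccnc2)[CH:5]=[N:9][S:2][CH2:1]1`. C5 bonds to C6 and S2 bonds to C1, so C5-C6 and S2-C1 form in the same step, while C5-N9 drops to a double bond and C6-C1 drops to a single bond. The product, `C[C@:6]1(c2cccnc2)[CH:5]=[N:9][S:2][CH2:1]1` in the hydrogen member and `C[C@@:6]1(c2cccnc2)[CH2:1][S:2][N:9]=[C:5]1CC#N` in the cyanomethyl member, holds a five-membered ring of C1, S2, N9, C5 and C6. The changed group sits directly on an atom that gains a bond, and S2, at the other end of the chain, lies two bonds away from C5. Three questions stand open. Does the barrier move, and which way? Does C5-C6, at the substituted carbon, change its length at the transition state? Does S2-C1, at the sulfur end, respond as well?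

The barrier comes first, and barriers are counted from the separated molecules; unless something else is named they are given in electronic energy, in the gas phase, at ωB97M-V/def2-TZVP//B3LYP-D3(BJ)/def2-SVP. For this pair, from the hydrogen member to the cyanomethyl member the barrier in electronic energy above the separated molecules at ωB97M-V/def2-TZVP//B3LYP-D3(BJ)/def2-SVP in the gas phase goes down by 3.1 kcal/mol, from 8.8 kcal/mol to 5.7 kcal/mol. Now the transition states, beginning at the substituted carbon. C5-C6 at the transition state of the cyanomethyl member, 2.29 Å, is longer than that bond at the transition state of the hydrogen member, 2.24 Å. At the sulfur end, the calculation finds that S2-C1 at the transition state of the cyanomethyl member, 2.64 Å, is shorter than that bond at the transition state of the hydrogen member, 2.71 Å. How evenly do the two new bonds develop in each member? Bond orders are Wiberg bond orders in the IAO basis, at B3LYP-D3(BJ)/def2-SVP. Within each structure, at the transition state of the hydrogen member, S2-C1 and C5-C6 are about equally far along, and at the transition state of the cyanomethyl member, S2-C1 and C5-C6 are about equally far along. Between the members, the two members are about the same in the share of its change in bond order that C5-C6 has made and the share of its change in bond order that S2-C1 has made, all at the transition state. Along the path as a whole, the transition state is early in both members. At the end of the step stands the ring, and the reaction energy in electronic energy between the separate, relaxed molecules of the two sides at ωB97M-V/def2-TZVP//B3LYP-D3(BJ)/def2-SVP in the gas phase for the cyanomethyl member, -55.6 kcal/mol, is lower than that for the hydrogen member, -50.2 kcal/mol. And the barrier alongside the S2-C1 distance at the transition state? In this pair the lower barrier in electronic energy above the separated molecules at ωB97M-V/def2-TZVP//B3LYP-D3(BJ)/def2-SVP in the gas phase goes with the shorter S2-C1 distance at the transition state.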